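The bonds at stake in `C[Si](C)(C)[C:5]1=[C:8](Cl)[CH2:3][S:7](=O)(=O)[CH2:2]1>>C[Si](C)(C)[C:5]([C:8](Cl)=[CH2:3])=[CH2:2].O=[S:7]=O` are C3-S7 and C2-S7, which break, and C3-C8, C5-C2 and C8-C5, which change their order. The reactant is a five-membered ring of four carbons and one sulfur. Read around the ring, the atoms run C2, C5, C8, C3, S7 and back to C2. S7 carries two oxygens and stands between the two methylene carbons, C2 and C3. The one double bond of the ring joins C5 and C8; C5 bears the trimethylsilyl group and C8 bears the chlorine.

When C3-S7 and C2-S7 break, S7 leaves with both its oxygens as sulfur dioxide. That takes the sulfur out of the ring, so the ring opens and the four carbons remain as a chain, linked in the order C2, C5, C8, C3. Each methylene carbon ends as the terminal carbon of a double bond: C5-C2 rises to a double bond at one end of the chain and C3-C8 rises to a double bond at the other. Between them, C8-C5 drops to a single bond. The product is a diene that holds its two substituents on neighbouring inner carbons, the trimethylsilyl group on C5 and the chlorine on C8. One molecule gives two, and every atom of the ring compound is found in one of the two products. What remains to ask is how high the saddle point lies between the ring and these two products.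

Each number in a solvent rests on single points at the gas-phase geometries, in electronic energy at B3LYP-D3(BJ)/def2-SVP, and is set against the gas phase; the barrier is counted from the minimum at the reactant end of the path; up to 0.5 kcal/mol counts as about the same. The calculation assigns this loss of sulfur dioxide a barrier of 20.1 kcal/mol in the gas phase. The conductor-like model raises the barrier by 1.7 kcal/mol in acetonitrile and raises it by 1.1 kcal/mol in toluene. SMD raises the barrier by 1.8 kcal/mol in acetonitrile and raises it by 1.2 kcal/mol in toluene. The conductor-like model and SMD lie within 0.5 kcal/mol of each other in the barrier, for each solvent. The charges are IAO charges. The labelled atoms are the ring atoms C2, C3, C5, C8 and S7 as drawn, where C3-S7 and C2-S7 break, C3-C8 and C5-C2 rise to double bonds and C8-C5 drops to a single bond. The labelled atoms bear 0.63 e less charge, whatever its sign, at the transition state than at the reactant end of the path. In every 100 steps computed alike whose labelled atoms bear over 0.10 e less charge, signs aside, at the transition state, acetonitrile in the conductor-like model lowers the barrier in 31, raises it in 33 and leaves it about the same in 36: this step belongs to the 33 with the higher barrier; in SMD acetonitrile raises this step's barrier. This step's gas-phase barrier is better taken from ωB97M-V/def2-TZVP, which on the same geometries gives 34.9 kcal/mol.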